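What sits on the atoms that react? The step is `C#[C:4][CH2:8][CH2:2][C:3](=O)CO>>C#[C:4][C:3](=O)CO.[CH2:8]=[CH2:2]`. C3 is the ketone carbon, and it carries the carbonyl oxygen and the hydroxymethyl group. C4 is the inner carbon of the terminal alkyne. C2 and C8 are the two methylene carbons of the chain between them, with C2 next to the ketone carbon and C8 next to the alkyne. The terminal alkyne carbon and the hydroxymethyl group are not among the reacting atoms.

Which bonds must change? C3-C4 forms. C2-C3 breaks, and C8-C4 breaks. C2-C8 rises to a double bond. The two methylene carbons leave as ethylene, `[CH2:8]=[CH2:2]`, and what remains is `C#[C:4][C:3](=O)CO`, in which the ketone carbon and the alkyne carbon are neighbours. The reacting atoms C2, C3, C4 and C8 form a ring of four atoms at the transition state.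

What would one expect from these structures? The forecaster reasoned that a four-centre exchange of carbon-carbon bonds would be strongly disfavoured. It reasoned that the orbitals could not align well for making and breaking bonds at once. The linear alkyne carbon C4 would have to bend sharply to accept C3 while still holding C8. The forecaster argued that the carbonyl group on C3 would give a little help. The forecaster judged the reaction endothermic, so the transition state should be late. The forecaster reasoned that three items would fix the barrier: the four-centre arrangement, the bent alkyne carbon and the endothermic balance. The forecaster expected C3-C4 to start forming ahead of the cleavage of C8-C4. The forecaster pictured a path in two stages, an acyl shift that would be followed by the release of ethylene.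

Now to the calculation itself. Unless something else is named, an energy here is an electronic energy at B3LYP-D3(BJ)/def2-SVP in the gas phase, and a barrier is counted from the minimum at the reactant end of the path. Bond orders are Wiberg bond orders in the IAO basis.

What is there to look at on the way up? Three bonds carry the story: C3-C4, C2-C3 and C8-C4. In the calculation, at 25% of the stretch of the path in which the bonds change the electronic energy at B3LYP-D3(BJ)/def2-SVP in the gas phase is 58.1 kcal/mol above the minimum at the reactant end of the path, with C3-C4 at 1.89 Å (bond order 0.32), C2-C3 at 1.59 Å (0.90), C8-C4 at 1.76 Å (0.82).

Where does the transition state lie? The transition state lies at 50% of the stretch of the path in which the bonds change. The blind forecast that the transition state would be late does not hold: judged by how far the bond changes have come, the transition state is central.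

How high is the saddle point? The climb to it comes out as an 82.0 kcal/mol barrier in electronic energy above the minimum at the reactant end of the path at B3LYP-D3(BJ)/def2-SVP in the gas phase. Beside it stands an 86.2 kcal/mol barrier in electronic energy above the minimum at the reactant end of the path at ωB97M-V/def2-TZVP//B3LYP-D3(BJ)/def2-SVP in the gas phase. For the height, the blind forecast of 78.0 kcal/mol for the barrier in electronic energy above the minimum at the reactant end of the path at B3LYP-D3(BJ)/def2-SVP in the gas phase came out 4.0 kcal/mol too low.

Do the bonds change together or one after the other? Along the path C3-C4 changes before C2-C3, and along the path C2-C3 lags behind C8-C4. Between the new bond and the C8-C4 bond, the blind forecast that C3-C4 would change before C8-C4 along the path has the numbers leaning in its favour: the bond orders on the way up put C3-C4 ahead, though the lead is not wide enough on every measure for a firm call. The forecast that the path would run in two stages does not hold: the path has a single stage.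

What is left of the old bonds past the transition state? Attention goes to C2-C3 and C8-C4, the two bonds that break, and to the new bond C3-C4. The calculation has at 98% of the stretch of the path in which the bonds change the electronic energy at B3LYP-D3(BJ)/def2-SVP in the gas phase is 46.5 kcal/mol above the minimum at the reactant end of the path, with C3-C4 at 1.47 Å (bond order 0.99), C2-C3 at 2.34 Å (0.09), C8-C4 at 2.45 Å (0.04). At 98% of that stretch the path is not yet at its end: the energy there lies 17.7 kcal/mol above the minimum at the product end of the path. The whole step has a 28.8 kcal/mol reaction energy in electronic energy between the minima at the two ends of the path at B3LYP-D3(BJ)/def2-SVP in the gas phase.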